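`[CH:5]#[N+:2][NH-:1].CC[C:7](C1CC1)=[O:3]`

The question is which bonds change in this step between two small molecules, and what its barrier comes to. On the reacting atoms as drawn, C7 carries an ethyl group and a cyclopropyl group beside its double bond to O3, while C5 and N1 each carry one hydrogen: `[CH:5]#[N+:2][NH-:1].CC[C:7](C1CC1)=[O:3]>>CC[C@:7]1(C2CC2)[NH:1][N:2]=[CH:5][O:3]1`. As drawn, from left to right, this step is a 1,3-dipolar cycloaddition of a nitrile imine to a carbonyl group. One molecule, `[CH:5]#[N+:2][NH-:1]`, is a chain of three heavy atoms, C5, N2 and N1. C5 stands at one end of the chain, joined to N2 by a triple bond, and N1 stands at the other end. N2 bears a formal positive charge and N1 a formal negative charge. Neither end bears any group beyond its hydrogen. The other molecule, `CC[C:7](=[O:3])C1CC1`, is a neutral ketone, ethyl cyclopropyl ketone. Its carbonyl carbon C7 is bonded to the methylene carbon of the ethyl group and to one carbon of the three-membered ring, and O3 is bonded to C7 alone. Two bonds form, each between an end of the chain and an atom of the carbonyl group. C5-O3 is a new bond from the terminal carbon to the oxygen, and N1-C7 is a new bond from the terminal nitrogen to the carbonyl carbon. The O3-C7 bond drops to a single bond, and the C5-N2 bond drops to a double bond. At the saddle point the reacting atoms form a ring of five atoms. The product, `CC[C@:7]1(C2CC2)[NH:1][N:2]=[CH:5][O:3]1`, is neutral and holds a new ring of five atoms, in which C5 now bears O3 and N1 now bears C7. C7 is drawn as a stereocentre, with the ethyl group, the cyclopropyl group, O3 and N1 on it. In this class two molecules meet at the saddle point; level, geometries and harmonic frequencies: B3LYP-D3(BJ)/def2-SVP; ideal gases, 298.15 K, 1 atm each; barriers count from the separated molecules. From electronic to Gibbs free energy a barrier adds three changes: zero-point energy, thermal enthalpy, and entropy times minus the temperature. 9.0 kcal/mol in electronic energy, 22.1 kcal/mol in free energy: a correction of +13.1 kcal/mol. The entropy term alone comes to +12.5 kcal/mol: at the saddle point two molecules move as one unit, and free motion has turned into vibration. 39 reactions of the class are counted: their median correction is +13.7 kcal/mol, and four of five run from +12.8 kcal/mol to +14.8 kcal/mol; here it lies inside that range. A margin of 1.1 kcal/mol around the electronic barrier plus 13.7 kcal/mol took in at least four in five of these reactions: keep it for a further reaction. For this reaction the sum is 22.7 kcal/mol, the computed barrier 22.1 kcal/mol: a gap of 0.6 kcal/mol, inside the margin.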